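Look at `N#CC[C@@H:3]([C:5]#[CH:8])[O:9][CH:6]=[CH2:1]>>N#CC[CH:3]=[C:5]=[CH:8][CH2:1][CH:6]=[O:9]` and name the bonds that have to be made and broken: C1-C8 has to form, and O9-C3 has to break. The step drawn here, read from left to right, is a propargyl Claisen-type [3,3]-sigmatropic rearrangement to an allene. What are you looking at on the left? One molecule, an ether. Its oxygen, O9, links two carbon fragments. On one side O9 carries a vinyl group, C6 and C1, joined by a double bond; C6 bears one hydrogen and C1, the methylene end, bears two. On the other side O9 is attached to C3, a stereocentre as drawn, and C3 bears a hydrogen, a cyanomethyl group and the alkyne carbon C5. C5 is triply bonded to C8, the alkyne end with its one hydrogen. Read along the chain and you meet six atoms: C1, C6, O9, C3, C5, C8. The two ends of that chain, C1 and C8, are the atoms that have to meet. Where does the cyano group stand? Outside that chain, on the carbon attached to C3, and it takes no part in any bond that changes. At the saddle point these reacting atoms form a ring of six atoms. What is on the right? Again one molecule, an open chain. C6-O9 rises to a double bond, and C6 is now an aldehyde carbon with its one hydrogen. C1-C6 drops to a single bond, and C1 is a methylene between C6 and C8. C3-C5 rises to a double bond and C5-C8 goes from triple to double, so C3, C5 and C8 make up an allene, with C5 in the middle bearing no hydrogen. The geometries come from B3LYP-D3(BJ)/def2-SVP; the barriers, electronic energies in the gas phase, count from the reactant at its lowest located minimum. The barrier of this step: 28.1 kcal/mol at B3LYP/def2-SVP; 25.7 kcal/mol at B3LYP-D3(BJ)/def2-SVP; the move, -2.4 kcal/mol. Among the 112 steps of its class computed alike the median move is -2.3 kcal/mol; between -3.9 kcal/mol and -1.1 kcal/mol lie eight of ten: this step lies inside that span. For a next step of this class computed alike: add the class's median to the barrier at B3LYP/def2-SVP and allow for 1.6 kcal/mol: in eight of ten or more of these steps the sum lay that near the barrier at B3LYP-D3(BJ)/def2-SVP. For this step too the sum came within the allowance: 25.8 kcal/mol, 0.1 kcal/mol from its barrier at B3LYP-D3(BJ)/def2-SVP; with nothing added the two barriers lie 2.4 kcal/mol apart; this step is one of the 112 steps counted.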